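`COC[C:4](=[C:8]=[O:9])[C:10](C)=[O:1].C[C:6]#[CH:7]>>COC[c:4]1[c:8](=[O:9])[cH:7][c:6](C)[o:1][c:10]1C`

`C[C:10](=[O:1])[C:4](C(F)F)=[C:8]=[O:9].C[C:6]#[CH:7]>>C[c:10]1[o:1][c:6](C)[cH:7][c:8](=[O:9])[c:4]1C(F)F`

The pair shown is made of two reactions of a single class: from left to right as drawn, a [4+2] cycloaddition of an alpha-oxoketene with an alkyne to a 4H-pyran-4-one each time.

Same in both members: the left-hand side holds two molecules, an alpha-oxoketene and propyne, and the right-hand side holds one. That one molecule has a six-membered ring. Round the ring: O1, C6, C7, C8, C4, C10, and back to O1. Two bonds form, O1-C6 and C8-C7. The methyl-bearing alkyne carbon C6 is joined to the ketone oxygen O1, and the hydrogen-bearing alkyne carbon C7 is joined to the ketene carbon C8. No link between two atoms is gone outright; the drawn bond orders are rearranged. O1-C10 drops to a single bond, and C4-C8 drops to a single bond. C6-C7 is a triple bond on the left-hand side and a double bond on the right-hand side. C10-C4 rises to a double bond. The one group that is changed stands on C4: the methoxymethyl member has a methoxymethyl group there, the difluoromethyl member a difluoromethyl group. On both sides of each reaction the group sits on C4, itself an atom whose bonds change, and C4 is bonded to C8, one end of a new bond.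

Only the kind of energy changes; level and medium stay B3LYP-D3(BJ)/def2-SVP and the gas phase; reaction energies are ranked with their signs, the more negative being the lower, and not ranked at 1.0 kcal/mol or less apart; right-hand side less left-hand side, taken between the separate, relaxed molecules of the two sides: that is either member's reaction energy; structures are not part of the comparison: reactants and products are those of B3LYP-D3(BJ)/def2-SVP, and so are the harmonic frequencies; a molecule's zero-point-corrected energy takes in, beside the electronic energy, the energy that its harmonic vibrations keep at absolute zero.

For the reaction energy in electronic energy the calculation returns -64.9 kcal/mol for the methoxymethyl member and -66.6 kcal/mol for the difluoromethyl member: the difluoromethyl member is lower in reaction energy by 1.7 kcal/mol.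

In the zero-point-corrected energy the methoxymethyl member shows a reaction energy of -59.4 kcal/mol, the difluoromethyl member one of -61.0 kcal/mol; the difluoromethyl member's reaction energy is the lower of the two, by 1.6 kcal/mol.

Run the difluoromethyl member's reaction forwards and the methoxymethyl member's backwards, on paper: the energy of that exchange is the difluoromethyl member's reaction energy less the methoxymethyl member's.

The methoxymethyl member's reaction energy shifts by +5.5 kcal/mol between electronic energy and the zero-point-corrected energy; the difluoromethyl member's shifts by +5.6 kcal/mol; the difference reads -1.7 kcal/mol in electronic energy and -1.6 kcal/mol in the zero-point-corrected energy and so changes by 0.1 kcal/mol.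

From 229 reactions of this class 333 pairs were formed and counted: a pair's difference changes by a median of 0.1 kcal/mol, against 5.6 kcal/mol for a reaction energy alone, both as sizes; in eight pairs out of ten the change is 0.3 kcal/mol or less; a lower member can be named in electronic energy in 217 pairs: in the zero-point-corrected energy the same member is lower in 214, the other in none, and the call is too close in 3; that count includes this pair.

For one more pair from the class, take the difference in the zero-point-corrected energy to be its value in electronic energy: within 0.3 kcal/mol of that value eight times out of ten; the lower member stays the lower in 214 of 217 pairs that can be ranked; for a single reaction energy the median shift is 5.6 kcal/mol, two times the difference's 0.1 kcal/mol or more; the counts compare one setting with the other and give no verdict on the harmonic treatment.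

In this pair the difference changes by 0.1 kcal/mol, within the rule's 0.3 kcal/mol; and the difluoromethyl member keeps the lower reaction energy from electronic energy to the zero-point-corrected energy.

How often such an estimate holds was counted on some computed cases of the class; for further cases it may hold less often.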